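Which groups sit on the reacting atoms in `Cc1ccc(/[N:7]=[CH:8]/[C:4](C)=[N+:9]=[N-:5])cc1>>Cc1ccc(-[n:7]2[cH:8][c:4](C)[n:9][n:5]2)cc1`?

The step drawn here, read from left to right, is a ring closure of an alpha-diazoimine to a 1,2,3-triazole.

N7 is the imine nitrogen and carries a para-methylphenyl group. C8, its partner in the imine double bond, carries one hydrogen. C4 carries a methyl group and is the carbon of the diazo group, in which N9 bears the formal positive charge and N5, at the end of the chain, the formal negative charge.

What does the product look like? It is a triazole, a neutral ring of five atoms. Its three nitrogens, N5, N7 and N9, stand side by side, and its two carbons are C4 and C8.

Which bonds change on the way there? One bond forms: N7-N5, which closes the ring. N5, bound to N9 alone in the reactant, has two ring neighbours in the product. With the ring drawn in alternating bonds, C8-C4 rises to a double bond, and N7-C8 and C4-N9 each drop to a single bond.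

Barriers are told in electronic energy, at B3LYP-D3(BJ)/def2-SVP; each barrier stands above the minimum at the reactant end of the path; every structure stays as optimised in the gas phase; a solvent model changes the energy alone.

The barrier of this step is 6.6 kcal/mol in the gas phase, 7.3 kcal/mol in a conductor-like polarizable continuum model of acetonitrile; that makes a shift of +0.7 kcal/mol.

Looking at all 39 counted steps of this class, this change of medium moves the barrier by +0.8 kcal/mol in the median; +0.7 kcal/mol to +1.0 kcal/mol covers eight of ten steps; this step belongs to those counted and lies at the lower edge of that span.

Turning to a further step of this class, the barrier in the gas phase plus 0.8 kcal/mol serves as the estimate of the one in the conductor-like model of acetonitrile; the margin on that is 0.2 kcal/mol, the span's greatest distance from the median; the margin speaks of the shift alone and leaves open whether the continuum model is right.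

Carried out on this step, the rule gives 6.6 kcal/mol plus 0.8 kcal/mol, that is 7.4 kcal/mol; the barrier computed in the conductor-like model of acetonitrile is 7.3 kcal/mol; the two lie 0.1 kcal/mol apart, inside the margin; had nothing been added, 0.7 kcal/mol would lie between the two.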